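`[Cl:9][C:3][Cl:5].COC(=O)OC(C)(C)[C:8]#[CH:1]>>COC(=O)OC(C)(C)[C:8]1=[CH:1][C:3]1([Cl:9])[Cl:5]`

`[Cl:9][C:3][Cl:5].CC(C)(c1cccc(Cl)c1)[C:8]#[CH:1]>>CC(C)(c1cccc(Cl)c1)[C:8]1=[CH:1][C:3]1([Cl:9])[Cl:5]`

One class holds both reactions shown: taken from left to right as drawn, either one is an addition of a singlet carbene to an alkyne (a cyclopropene forms).

The methoxycarbonyloxy member and the 3-chlorophenyl member start from the same carbene, in which C3 carries Cl9 and Cl5. In each member the second molecule on the left-hand side is a terminal alkyne, with its triple bond between C1, the carbon bearing hydrogen, and C8, the inner carbon. C8 is attached in each case to a carbon with two methyl groups. The right-hand side of each member is a single molecule. Two new bonds are drawn there, C3-C1 and C3-C8, which join the carbene carbon to both alkyne carbons. C1-C8, a triple bond on the left-hand side, stands as a double bond on the right-hand side, and one of its three links is gone. Each product thus contains a three-membered ring, a cyclopropene with two chlorine atoms on its saturated carbon. The one changed group is attached to the carbon with the two methyl groups. In the methoxycarbonyloxy member it is the methoxycarbonyloxy group, bound to that carbon through an oxygen atom; in the 3-chlorophenyl member it is the 3-chlorophenyl group, bound through a ring carbon. On each side the changed group sits further off from the atoms whose bonds change: one carbon separates it from C8, which belongs to the alkyne on the left-hand side and to the ring on the right-hand side.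

Both reaction energies are defined alike: the difference between the separate, relaxed molecules of the two sides, with the left-hand side subtracted; structures are not part of the comparison: reactants and products are those optimised at B3LYP-D3(BJ)/def2-SVP for both levels; lower means more negative or less positive, and a lower member is named only where the two differ by more than 1.0 kcal/mol; what is compared throughout is the electronic reaction energy in the gas phase. At B3LYP-D3(BJ)/def2-SVP the reaction energy of the methoxycarbonyloxy member is -75.6 kcal/mol and that of the 3-chlorophenyl member -74.4 kcal/mol, so that the methoxycarbonyloxy member lies 1.2 kcal/mol lower. Taken at ωB97M-V/def2-TZVP, the reaction energy is -69.2 kcal/mol in the methoxycarbonyloxy member's case and -68.4 kcal/mol in the 3-chlorophenyl member's; with a difference of 0.8 kcal/mol no lower member is named. The difference, the 3-chlorophenyl member's reaction energy less the methoxycarbonyloxy member's, is what a formal exchange would cost or give: the 3-chlorophenyl member's reaction forwards together with the methoxycarbonyloxy member's backwards. Putting ωB97M-V/def2-TZVP in place of B3LYP-D3(BJ)/def2-SVP shifts the methoxycarbonyloxy member's reaction energy by +6.4 kcal/mol and the 3-chlorophenyl member's by +6.0 kcal/mol; with its sign, the difference is +1.2 kcal/mol before and +0.8 kcal/mol after the change, 0.4 kcal/mol apart. The count for this class covers 249 pairs built from 147 reactions: signs aside, the median is 6.3 kcal/mol for a reaction energy's shift and 0.3 kcal/mol for a difference's change, and 0.8 kcal/mol bounds the change in eight pairs out of ten; 101 pairs can be ranked at B3LYP-D3(BJ)/def2-SVP, and at ωB97M-V/def2-TZVP the ranking is unchanged in 72, reversed in none and lost, as too close, in 29; this pair is one of the pairs counted for the class. For a pair of the class that was not counted, no correction is applied: the difference at B3LYP-D3(BJ)/def2-SVP is taken over at ωB97M-V/def2-TZVP, and eight times out of ten that misses by 0.8 kcal/mol or less; the ranking is kept in 72 of 101 ranked pairs; single reaction energies are shifted at least twice as much, 6.3 kcal/mol against 0.3 kcal/mol in the median; what is measured is the change of level, not the error of either level. This pair: a change of 0.4 kcal/mol in the difference, within the 0.8 kcal/mol that covers eight pairs in ten; the methoxycarbonyloxy member lies lower at B3LYP-D3(BJ)/def2-SVP, while at ωB97M-V/def2-TZVP no lower member can be named.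

How often such an estimate holds was counted on some computed cases of the class; for further cases it may hold less often.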